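`C/[C:2](C1OCCO1)=[S+:5]\[O-:3].N#CC[C:6]#[CH:8]`

Notes to self on quoting one barrier. On the sulfine, C2 carries a methyl group and a dioxolane ring, joined through the ring carbon between its two oxygens, and it is double-bonded to S5; S5 bears O3, with formal plus on S5 and formal minus on O3. On the alkyne, C6 carries the cyanomethyl group and C8 is the terminal carbon with its hydrogen. The whole step as drawn: `C/[C:2](C1OCCO1)=[S+:5]\[O-:3].N#CC[C:6]#[CH:8]>>C[C@:2]1(C2OCCO2)[S:5][O:3][CH:8]=[C:6]1CC#N`. As drawn, from left to right, this step is a 1,3-dipolar cycloaddition of a sulfine (a thiocarbonyl oxide) to an alkyne. This sulfine has two forms, and this step starts from the one with the larger group on carbon across from the oxygen; its barrier and reaction energy count from that form alone. Two bonds form, C2-C6 and O3-C8, and a ring of five atoms closes through C2, S5, O3, C8 and C6. C2-S5 drops to a single bond. C6-C8 is drawn triple on the left and double on the right.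

One saddle point, then, and several numbers for it. How high is it? From where is it counted? How far does the number move with the level, and with a continuum solvent?

Convention for these notes: unless something else is named, barriers are counted from the separated molecules and given in electronic energy, in the gas phase, at ωB97M-V/def2-TZVP//B3LYP-D3(BJ)/def2-SVP. This saddle point has a barrier that comes to 24.4 kcal/mol above the separated molecules, in electronic energy at ωB97M-V/def2-TZVP//B3LYP-D3(BJ)/def2-SVP in the gas phase.

Now the starting point. The two partners can also sit together as a complex at the reactant end of the path, and that minimum is a zero of its own. From there the same saddle point has a barrier that comes to 32.0 kcal/mol above the complex of the two partners, in electronic energy at ωB97M-V/def2-TZVP//B3LYP-D3(BJ)/def2-SVP in the gas phase.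

Next, the gap between the two zeros, taken at the level of the geometries. In the calculation, counted from the complex of the two partners the barrier in electronic energy at B3LYP-D3(BJ)/def2-SVP in the gas phase is 11.1 kcal/mol higher than counted from the separated molecules. One caution: in a basis of this size each partner borrows the other's basis functions once the two are close, which lowers the complex and the transition state by a few kcal/mol against the separated molecules (basis-set superposition).

How does the number move when the geometries stay put and only the level changes? The barrier in electronic energy above the separated molecules in the gas phase, always with the saddle point and the minima on both sides as optimised at B3LYP-D3(BJ)/def2-SVP, comes to 13.1 kcal/mol at B3LYP-D3(BJ)/def2-SVP, 22.1 kcal/mol at B3LYP-D3(BJ)/def2-TZVP, 19.2 kcal/mol at M06-2X/6-311+G(d,p), 21.6 kcal/mol at ωB97X-D/6-311+G(d,p) and 24.4 kcal/mol at ωB97M-V/def2-TZVP. Each shift is taken against the level of the geometries. First, going from B3LYP-D3(BJ)/def2-SVP to B3LYP-D3(BJ)/def2-TZVP//B3LYP-D3(BJ)/def2-SVP, in electronic energy in the gas phase, raises the barrier, counted from the separated molecules, by 9.0 kcal/mol. Then, going from B3LYP-D3(BJ)/def2-SVP to M06-2X/6-311+G(d,p)//B3LYP-D3(BJ)/def2-SVP, in electronic energy in the gas phase, raises the barrier, counted from the separated molecules, by 6.1 kcal/mol. And going from B3LYP-D3(BJ)/def2-SVP to ωB97X-D/6-311+G(d,p)//B3LYP-D3(BJ)/def2-SVP, in electronic energy in the gas phase, raises the barrier, counted from the separated molecules, by 8.5 kcal/mol.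

The continuum models come last. Here, going from the gas phase to a conductor-like polarizable continuum model of acetonitrile at B3LYP-D3(BJ)/def2-SVP, in electronic energy, raises the barrier, counted from the separated molecules, by 4.9 kcal/mol. Next, going from the gas phase to the SMD (solvation model based on density) continuum model of acetonitrile at B3LYP-D3(BJ)/def2-SVP, in electronic energy, raises the barrier, counted from the separated molecules, by 4.8 kcal/mol. Then, going from the gas phase to a conductor-like polarizable continuum model of toluene at B3LYP-D3(BJ)/def2-SVP, in electronic energy, raises the barrier, counted from the separated molecules, by 2.6 kcal/mol. And going from the gas phase to the SMD (solvation model based on density) continuum model of toluene at B3LYP-D3(BJ)/def2-SVP, in electronic energy, raises the barrier, counted from the separated molecules, by 3.0 kcal/mol.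

Where does the step lead? The path has a reaction energy that comes to -54.7 kcal/mol between the minima at the two ends of the path, in electronic energy at B3LYP-D3(BJ)/def2-SVP in the gas phase. The step has a reaction energy that comes to -46.2 kcal/mol between the minima at the two ends of the path, in electronic energy at ωB97M-V/def2-TZVP//B3LYP-D3(BJ)/def2-SVP in the gas phase.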